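`Brc1ccc(/[N:5]=[CH:8]/[CH:7]=[N+:4]=[N-:3])cc1`

A para-bromophenyl group sits on N5 in the step `Brc1ccc(/[N:5]=[CH:8]/[CH:7]=[N+:4]=[N-:3])cc1>>Brc1ccc(-[n:5]2[n:3][n:4][cH:7][cH:8]2)cc1`, and the next two atoms along the chain, C8 and C7, each carry one hydrogen. As drawn, from left to right, this step is a ring closure of an alpha-diazoimine to a 1,2,3-triazole. The reactant holds an open chain of five atoms. N5 is the imine nitrogen, joined by a double bond to C8. C8 is joined by a single bond to C7, and C7 is the carbon of the diazo group, which runs on through N4, with its formal positive charge, to the terminal N3, with its formal negative charge. N5 and N3 are the two ends of that chain, and the one new bond, N5-N3, joins them. In the same step, N5-C8 and C7-N4 drop to single bonds and C8-C7 gains double-bond character. The product is neutral and has a five-membered ring, in which N5 bears the aryl group and has N3 and C8 as its ring neighbours. Counted from the reactant at its lowest located minimum: electronic energies, gas phase, geometries from B3LYP-D3(BJ)/def2-SVP throughout. Between B3LYP-D3(BJ)/def2-SVP and B3LYP-D3(BJ)/def2-TZVP this step's barrier moves by +1.3 kcal/mol: from 7.5 kcal/mol to 8.8 kcal/mol. The median move among 92 steps of its class computed alike is +1.1 kcal/mol; eight of ten of those steps lie between +0.6 kcal/mol and +1.3 kcal/mol: this step lies at the upper edge of that span. Take what B3LYP-D3(BJ)/def2-SVP gives for the barrier of a next step computed alike, add the class's median, and the result estimates the B3LYP-D3(BJ)/def2-TZVP barrier within an allowance of 0.5 kcal/mol: among the steps counted the allowance covered eight of ten or more. On this step itself the barrier at B3LYP-D3(BJ)/def2-SVP lies 1.3 kcal/mol from the one at B3LYP-D3(BJ)/def2-TZVP; the median added brings it to 8.6 kcal/mol, 0.2 kcal/mol away: within the allowance. This step is one of the 92 steps counted.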